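You begin with what sits on and next to the reacting atoms in this step: `COC(OC)/[CH:7]=[CH:4]\[CH2:8][O:6][C:2](C(F)(F)F)=[NH:1]>>COC(OC)[C@@H:7]([CH:4]=[CH2:8])[NH:1][C:2](C(F)(F)F)=[O:6]`. The step drawn here, read from left to right, is a [3,3]-sigmatropic rearrangement of an allylic imidate to an amide (the Overman type). What do you see at the imidate end of the reactant? C2 carries the trifluoromethyl group, a double bond to N1 and a single bond to O6, and N1 bears one hydrogen. O6 links C2 to C8, a methylene carbon. C8 is bonded to C4, and C4 is double-bonded to C7. And what stands on C7? A carbon with one hydrogen and two methoxy groups, drawn on the same side of the C4-C7 double bond as C8. That is your reactant: an open-chain imidate with an alkene in the chain and no ring anywhere.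

Now turn to the product, a trifluoroacetamide with an alkene at the end of its chain. Which bonds are new, and which are gone? N1-C7 forms and O6-C8 breaks. C2-O6 rises to a double bond, the carbonyl of the amide, and N1-C2 drops to a single bond. C8-C4 rises to a double bond and C4-C7 drops to a single bond. What does C7 carry on the product side? It has one hydrogen, N1, C4 and the carbon with the two methoxy groups, and it is drawn as a stereocentre of one definite configuration. C8 has become the methylene end of a vinyl group on C7.

One set of geometries, optimised at B3LYP-D3(BJ)/def2-SVP, serves both levels; reaction energies are differences between the reactant and the product, each at its lowest located minimum; the comparison is of electronic energies in the gas phase. This step's reaction energy is -24.2 kcal/mol at B3LYP-D3(BJ)/def2-SVP and -21.8 kcal/mol at B3LYP-D3(BJ)/def2-TZVP; the shift is +2.4 kcal/mol. In this class, with 279 steps counted, the median shift is +1.6 kcal/mol, with eight of ten between +0.6 kcal/mol and +2.5 kcal/mol; this step is among those counted and lies inside that span. With a further step of this class in hand, the estimate of the reaction energy at B3LYP-D3(BJ)/def2-TZVP is the value at B3LYP-D3(BJ)/def2-SVP plus 1.6 kcal/mol, with a margin of 1.0 kcal/mol, that span's farthest reach from its median; it is the shift's spread that the margin measures: how near either level comes to the true value is another matter. This step by the rule: -24.2 kcal/mol plus 1.6 kcal/mol comes to -22.6 kcal/mol; the calculation at B3LYP-D3(BJ)/def2-TZVP has -21.8 kcal/mol, 0.8 kcal/mol away, inside the margin.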